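`N#CC[C:4]1=[C:9](C(F)(F)F)[CH2:2][C:7](=[O:1])[CH2:3]1`

Notes on one ring ketone, starting from the drawing. The ring has five atoms: C4, C9, C2, C7 and C3. C7 is the carbonyl carbon, with O1 on it, and it sits between two methylene carbons, C2 and C3. C2 is bonded to C9, which carries the trifluoromethyl group. C3 is bonded to C4, which carries a methylene ending in the cyano group. C4 and C9 share the ring double bond, so both substituents stand one atom away from the methylene carbons.

The step as drawn: `N#CC[C:4]1=[C:9](C(F)(F)F)[CH2:2][C:7](=[O:1])[CH2:3]1>>N#CC[C:4]([C:9](C(F)(F)F)=[CH2:2])=[CH2:3].[C-:7]#[O+:1]`

As drawn, from left to right, this step is a cheletropic loss of carbon monoxide from a cyclic ketone to a diene.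

Reading the two sides against each other, two bonds break, C2-C7 and C3-C7, and C7 leaves with O1 as carbon monoxide. C2-C9 rises to a double bond. C4-C3 rises to a double bond. C9-C4 drops to a single bond. C7-O1 rises to a triple bond.

The saddle point and the minima on both sides were optimised at B3LYP-D3(BJ)/def2-SVP. The levels PBE0-D3(BJ)/def2-SVP and ωB97X-D/def2-TZVP are single points on those structures. Open questions: how high is the barrier at each of the three levels, what does the step cost between separate molecules, and how far does each single point sit from the geometry's own number?

Energies are given in electronic energy at B3LYP-D3(BJ)/def2-SVP in the gas phase, unless something else is named, and a barrier is counted from the reactant at its lowest located minimum. For this saddle point the calculation has a barrier of 53.7 kcal/mol in electronic energy above the reactant at its lowest located minimum at B3LYP-D3(BJ)/def2-SVP in the gas phase. The first single point comes to a barrier of 60.9 kcal/mol in electronic energy above the reactant at its lowest located minimum at PBE0-D3(BJ)/def2-SVP//B3LYP-D3(BJ)/def2-SVP in the gas phase. The second single point comes to a barrier of 58.6 kcal/mol in electronic energy above the reactant at its lowest located minimum at ωB97X-D/def2-TZVP//B3LYP-D3(BJ)/def2-SVP in the gas phase.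

Now the two ends of the step, the ketone against the diene plus carbon monoxide. On the optimised minima the step has a 31.4 kcal/mol reaction energy in electronic energy between the separate, relaxed molecules of the two sides at B3LYP-D3(BJ)/def2-SVP in the gas phase. The first single point yields a 42.0 kcal/mol reaction energy in electronic energy between the separate, relaxed molecules of the two sides at PBE0-D3(BJ)/def2-SVP//B3LYP-D3(BJ)/def2-SVP in the gas phase. The second yields a 29.5 kcal/mol reaction energy in electronic energy between the separate, relaxed molecules of the two sides at ωB97X-D/def2-TZVP//B3LYP-D3(BJ)/def2-SVP in the gas phase.

Back to the barrier, this time as differences from the geometry's own level, in the same order. For the first single point, in electronic energy in the gas phase, the change from B3LYP-D3(BJ)/def2-SVP to PBE0-D3(BJ)/def2-SVP//B3LYP-D3(BJ)/def2-SVP raises the barrier, counted from the reactant at its lowest located minimum, by 7.2 kcal/mol. For the second, in electronic energy in the gas phase, the change from B3LYP-D3(BJ)/def2-SVP to ωB97X-D/def2-TZVP//B3LYP-D3(BJ)/def2-SVP raises the barrier, counted from the reactant at its lowest located minimum, by 4.9 kcal/mol.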